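The forecaster pictured a retro-cheletropic loss of sulfur dioxide from a five-membered cyclic sulfone. It expected both carbon-sulfur bonds to break in one concerted event, with the pi system reorganizing during that same event.

Note to self, keep the labels straight. The reactant is `CC(C)(C)[C@@H:6]1[CH:1]=[CH:9][CH2:7][S:5]1(=O)=O`. Going around the ring, the atoms run S5, C6, C1, C9, C7, and C7 closes back onto S5. Sulfur carries two oxygens, C1 and C9 hold the ring double bond, and the tert-butyl group stands on C6, while C7 is a plain methylene. C6-S5 and C7-S5 break. C6-C1 and C9-C7 rise to double bonds, and C1-C9 drops to a single bond. What remains is the diene `C=C/C=C/C(C)(C)C`, with sulfur gone as `O=S=O`.

The forecaster reasoned that the tert-butyl group would weaken C6-S5 in the reactant. It also reasoned that the group should help the partial radical or allylic character developing at C6 as sulfur departs. Both carbon-sulfur bonds were expected to be clearly lengthened at the transition state, and C6-S5 was expected to be the longer of the two. For the height, the forecaster judged that the ring should be stable enough to isolate, and that it should still lose sulfur dioxide on heating. It expected the barrier to stay below the cost of homolysis. The forecaster concluded that the transition state should be central, because the carbon-sulfur bonds would be stretched considerably while the diene would be only partly formed.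

Energies now, with one convention for all of these notes: barriers are counted from the reactant at its lowest located minimum; unless something else is named they are given in electronic energy, in the gas phase, at ωB97M-V/def2-TZVP//B3LYP-D3(BJ)/def2-SVP. The calculation arrives at a barrier of 31.0 kcal/mol in electronic energy above the reactant at its lowest located minimum at ωB97M-V/def2-TZVP//B3LYP-D3(BJ)/def2-SVP in the gas phase. The blind forecast of 36.0 kcal/mol for the barrier in electronic energy above the reactant at its lowest located minimum at ωB97M-V/def2-TZVP//B3LYP-D3(BJ)/def2-SVP in the gas phase lies 5.0 kcal/mol over the calculated value. For the step as a whole, the computed figure is a reaction energy of 16.0 kcal/mol in electronic energy between the separate, relaxed molecules of the two sides at ωB97M-V/def2-TZVP//B3LYP-D3(BJ)/def2-SVP in the gas phase.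

Next, the geometry of the two bonds that break. The path starts from C6-S5 at 1.87 Å at the reactant end of the path and C7-S5 at 1.84 Å. The optimised saddle point has C6-S5 at 2.36 Å at the transition state. The forecast of 2.55 Å for C6-S5 is 0.19 Å longer than the calculated value. Its partner on sulfur comes in with C7-S5 at 2.30 Å. The forecast of 2.35 Å for C7-S5 is 0.05 Å longer than the calculated value and counts as a hit. Side by side, C6-S5 at the transition state, 2.36 Å, is longer than C7-S5, 2.30 Å. This saddle point has a single imaginary frequency of 305i cm-1. Of the stretching of the two breaking bonds in the imaginary mode, C7-S5 makes up 67%.

Then the electronic side of the same structure, where bond orders are Wiberg bond orders in the IAO basis and charges are IAO charges, at B3LYP-D3(BJ)/def2-SVP. The two bonds to sulfur show a C6-S5 bond order of 0.32 at the transition state and a C7-S5 bond order of 0.35. In the carbon chain the saddle point has a C6-C1 bond order of 1.37, a C9-C7 bond order of 1.39 and a C1-C9 bond order of 1.49. Sulfur itself carries a charge of 1.89 e on S5 at the reactant end of the path, and then a charge of 1.50 e on S5 at the transition state.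

What remains is how far the step has come at the saddle point. C6-S5 stands at 58% of its change in bond order, and C7-S5 stands at 54% of its change in bond order. On average the two breaking bonds stand at 56% of their change in bond order. At the transition state, C6-S5 and C7-S5 are about equally far along, and the calculation reports a synchronicity of 0.96 at the transition state. Over the whole path, along the path the bonds change in one stage. The blind forecast that the transition state would be central holds: this is a central transition state.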